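`CCO[C:7]1=[C:1](C)[CH2:8][S:6](=O)(=O)[CH2:3]1>>CCO[C:7]([C:1](C)=[CH2:8])=[CH2:3].O=[S:6]=O`

`COC(=O)[C:7]1=[C:1](C)[CH2:8][S:6](=O)(=O)[CH2:3]1>>COC(=O)[C:7]([C:1](C)=[CH2:8])=[CH2:3].O=[S:6]=O`

The two reactions drawn here belong to one class: read from left to right, each is a cheletropic loss of sulfur dioxide from a 3-sulfolene to a diene.

A single group separates the two structures: C7 bears an ethoxy group, attached through its oxygen, in the ethoxy member, and a methoxycarbonyl group, attached through its carbonyl carbon, in the methoxycarbonyl member. The rest of the two reactants is identical. Each reactant is a five-membered ring of four carbons and one sulfur, and the sulfur bears two oxo oxygens. Going round the ring, S6 is bonded to C8 and to C3, C8 to C1 and C3 to C7, while C1 and C7 share the ring double bond. C1 carries a methyl group. In both reactions C8-S6 and C3-S6 break, and no bond forms between atoms that were apart. C8-C1 rises to a double bond, C7-C3 rises to a double bond, and C1-C7 drops to a single bond. The changed group sits on C7, an atom that keeps its three neighbours, and C7 stands directly next to C3, which loses its bond to S6. S6 departs with its two oxygens as sulfur dioxide. The other product is an open-chain diene, with the methyl group on C1 and the changed group on C7.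

The kind of energy and the medium stay the same throughout: electronic energy, in the gas phase; the two barriers have the same kind of zero: the reactant at its lowest located minimum; the energies at both levels rest on the geometries optimised at B3LYP-D3(BJ)/def2-SVP; no lower barrier is named where the two lie within 1.0 kcal/mol.

For the ethoxy member the barrier at M06-2X/def2-TZVP is 29.9 kcal/mol, for the methoxycarbonyl member it is 33.7 kcal/mol; between the two lies a gap of 3.8 kcal/mol, the ethoxy member being the lower.

At ωB97M-V/def2-TZVP the calculation gives 31.6 kcal/mol for the ethoxy member and 36.1 kcal/mol for the methoxycarbonyl member; the ethoxy member's is the lower by 4.5 kcal/mol.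

The ethoxy member's barrier moves by +1.7 kcal/mol from M06-2X/def2-TZVP to ωB97M-V/def2-TZVP, the methoxycarbonyl member's by +2.4 kcal/mol; the gap, the methoxycarbonyl member's barrier less the ethoxy member's, goes from +3.8 kcal/mol to +4.5 kcal/mol: a move of 0.7 kcal/mol.

Over 397 counted pairs, made of 293 reactions of this class, a gap moves by 0.2 kcal/mol in the median where a barrier moves by 2.1 kcal/mol (sizes alone), and by 0.4 kcal/mol or less in eight pairs of ten; the order that is called at M06-2X/def2-TZVP, in 240 pairs, stands at ωB97M-V/def2-TZVP in 227, is turned round in none and is too close to call in 13; the count takes in this pair too.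

If a further pair of this class is in question, the gap at M06-2X/def2-TZVP stands for the gap at ωB97M-V/def2-TZVP, give or take 0.4 kcal/mol in eight cases of ten; a single barrier is another matter: its median move, 2.1 kcal/mol, is at least twice the gap's, 0.2 kcal/mol; these numbers are on the change of level alone, not on how true either level is.

With 0.7 kcal/mol, the move of this pair's gap lies beyond the allowance of 0.4 kcal/mol; the ethoxy member has the lower barrier at M06-2X/def2-TZVP and at ωB97M-V/def2-TZVP alike: the order holds.

How often such an estimate holds was counted on some computed cases of the class; for further cases it may hold less often.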